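Good morning, everyone; start with the reaction as drawn, with labels on the reacting atoms: `O=[N+]([O-])c1ccc([C@@H:1]2[CH2:2][CH:5]=[N:3]2)cc1>>O=[N+]([O-])c1ccc(/[CH:1]=[N:3]\[CH:5]=[CH2:2])cc1`. What sits on those atoms? On the left you have a four-membered ring of three carbons and one nitrogen. C1 carries one hydrogen and an aryl ring, and that aryl ring bears a nitro group at the position opposite C1. C1 is also a stereocentre as drawn. Next to it stands C2, a plain methylene with two hydrogens and no other group. C5 carries one hydrogen and nothing else, and it is joined to N3 by the only double bond of the ring. And N3? It has no hydrogen and no substituent; its two neighbours are C5 and C1. All the substitution on the ring therefore stands at C1, and no atom of the nitro group is labelled.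

Now read the right-hand side. What has become of the ring? It is gone: you have an open chain. The aryl ring with its nitro group still stands on C1, C1 is doubly bonded to N3, N3 is singly bonded to C5, and C5 is doubly bonded to C2, now a methylene at the end of the chain. Which bonds must change? Walk round the ring. C1-C2 breaks, and no new bond forms between atoms that were apart. Each of the three remaining ring bonds keeps its two atoms, and no hydrogen changes its atom, so the one double bond of the ring gives way to two double bonds with a single bond between them. C1 is no stereocentre on the right.

How high is the pass for this opening?

Energies are electronic, at B3LYP-D3(BJ)/def2-SVP; the barrier is counted from the minimum at the reactant end of the path; each number in a solvent rests on single points at the gas-phase geometries and is set against the gas phase; 0.5 kcal/mol or less counts as about the same. The calculation assigns the ring opening a barrier of 34.1 kcal/mol in the gas phase. With the conductor-like model, acetonitrile lowers the barrier by 0.3 kcal/mol; toluene lowers it by 0.2 kcal/mol: both count as about the same as in the gas phase. With SMD, acetonitrile raises the barrier by 0.7 kcal/mol; toluene raises it by 0.9 kcal/mol. Between the conductor-like model and SMD the barrier differs most for toluene: by 1.1 kcal/mol, SMD's being the higher. By charge is meant the IAO charge. The labelled atoms are the four ring atoms as drawn, C1 with the aryl ring, the methylene C2, the ring nitrogen N3 and C5 with its single hydrogen: C1-C2 breaks, C2-C5 rises to a double bond, N3-C1 rises to a double bond and C5-N3 drops to a single bond. At the transition state the labelled atoms bear about as much charge, signs aside, as at the reactant end of the path. In every 100 steps computed alike whose labelled atoms bear about as much charge, signs aside, at the transition state, acetonitrile in the conductor-like model lowers the barrier in 48, raises it in 17 and leaves it about the same in 35: this step belongs to the 35 with about the same barrier; in SMD acetonitrile raises this step's barrier.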